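How high is the barrier for the step `CC[C:5]1=[CH:1][C@@:6](C)([C:2](C)=O)[CH:3]=[CH:4]1>>CC[C:5]1=[CH:4][C@H:3]([C:2](C)=O)[C:6](C)=[CH:1]1`, and how far does that number depend on the level of theory?

Start with the bonds that have to change: C2-C3 forms and C2-C6 breaks. C2 is the carbonyl carbon of the acetyl group. In the reactant it hangs on C6, a ring carbon that also carries a methyl group, and in the product it sits on C3, the ring neighbour of C6, which keeps one hydrogen. The methyl group stays on C6, and the ethyl group stays on C5. The ring of five carbons, C1, C3, C4, C5 and C6, has to rearrange its double bonds as well. C6-C1 and C4-C5 each rise to a double bond, while C3-C4 and C5-C1 each drop to a single bond. As drawn, from left to right, this step is a [1,5]-sigmatropic shift of an acyl group around a cyclopentadiene ring.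

The saddle point and the minima on both sides were optimised at B3LYP-D3(BJ)/def2-SVP, and each further level is a single point on those structures. Two questions are open. What does going to B3LYP-D3(BJ)/def2-TZVP do to the barrier? And what does going to ωB97X-D/def2-TZVP do to it?

Energies are given in electronic energy at B3LYP-D3(BJ)/def2-SVP in the gas phase and a barrier is counted from the reactant at its lowest located minimum, unless something else is named. Take the single points in turn. With B3LYP-D3(BJ)/def2-SVP as the reference, B3LYP-D3(BJ)/def2-TZVP//B3LYP-D3(BJ)/def2-SVP moves the barrier, counted from the reactant at its lowest located minimum, by no more than 0.7 kcal/mol, in electronic energy in the gas phase: the two values count as about the same. Now the second single point. With B3LYP-D3(BJ)/def2-SVP as the reference, ωB97X-D/def2-TZVP//B3LYP-D3(BJ)/def2-SVP gives a barrier, counted from the reactant at its lowest located minimum, that is 2.9 kcal/mol higher, in electronic energy in the gas phase.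

That leaves the height of the saddle point itself. With the saddle point and the minima on both sides kept as optimised at B3LYP-D3(BJ)/def2-SVP, the barrier in electronic energy above the reactant at its lowest located minimum in the gas phase comes to 26.5 kcal/mol at B3LYP-D3(BJ)/def2-SVP, 27.2 kcal/mol at B3LYP-D3(BJ)/def2-TZVP and 29.4 kcal/mol at ωB97X-D/def2-TZVP.

What separates the two ends of the step? The calculation starts with a reaction energy of -3.1 kcal/mol at B3LYP-D3(BJ)/def2-SVP in the gas phase, in electronic energy, between the reactant and the product, each at its lowest located minimum. Next comes a reaction energy of -3.2 kcal/mol at B3LYP-D3(BJ)/def2-TZVP//B3LYP-D3(BJ)/def2-SVP in the gas phase, in electronic energy, between the reactant and the product, each at its lowest located minimum. Then comes a reaction energy of -3.4 kcal/mol at ωB97X-D/def2-TZVP//B3LYP-D3(BJ)/def2-SVP in the gas phase, in electronic energy, between the reactant and the product, each at its lowest located minimum.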